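The reactant `C[C@@]12C[C@@H]1[O:6][C@@H:5]2[CH3:1]` is a bicyclic ether in which a four-membered ring holding one oxygen shares an edge with a cyclopropane. One ring carbon next to the oxygen bears a hydrogen and a methyl group. On the product side stand `C[C@@]12C[C@@H]1[O+:6]=[C-:5]2` and methane, `[CH4:1]`. As drawn, C1-H5 forms, while C5-H5 and C1-C5 break. In the calculation at the product end of the path the product molecules lie side by side in one complex.

Reactant end of the path, transition state, product end: in that order, the named atoms' IAO charges, at B3LYP-D3(BJ)/def2-SVP, in e: O6 -0.43, -0.34, -0.26; C5 0.12, 0.00, -0.01; H5 0.12, 0.19, 0.15; C1 -0.39, -0.51, -0.54. C5 is the ring carbon between the oxygen and the quaternary carbon of the cyclopropane, and C1 is the carbon of the methyl group that it bears; among the named atoms C5 and C1 have become more negative on the way to the transition state, by 0.12 e and 0.12 e, more than any other. Of the whole shift in charge on the named atoms the larger part lies before the transition state.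

Bond by bond, the Wiberg order (IAO basis, at B3LYP-D3(BJ)/def2-SVP) at the reactant end of the path, the transition state, the product end: C1-H5 0.00, 0.27, 0.96; C5-H5 0.93, 0.67, 0.01; C1-C5 1.02, 0.58, 0.01; C5-O6 0.93, 1.10, 1.39. C1-C5 ties the methyl group to the ring, and C1-H5 is the new bond of the methane molecule; of the bonds that form or break, C1-C5, which breaks, has come furthest at the transition state, 43% of its change in bond order, and C1-H5, which forms, least, 28%. The synchronicity at the transition state is 0.85: it is counted only over the bonds that form or break (C1-H5, C5-H5 and C1-C5), not over those that only change their order, and 1 would mean that all of them have gone through the same share of their change in bond order. The Wiberg orders of an atom's own changing bonds, summed at the reactant end of the path, then at the transition state, then at the product end: C5 (C5-H5, C1-C5 and C5-O6): 2.88, 2.35, 1.41, with a value at the transition state that is neither its lowest nor its highest by as much as 0.10; C1 (C1-H5 and C1-C5): 1.02, 0.85, 0.97, with its lowest value at the transition state. For this departure of methane from the carbon beside the ring oxygen the calculation gives a barrier of 91.8 kcal/mol in electronic energy above the minimum at the reactant end of the path at ωB97M-V/def2-TZVP//B3LYP-D3(BJ)/def2-SVP in the gas phase.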